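`C[C@H]([S@@+]([O-])c1ccc(Cl)cc1)[C:6](c1ccccc1)=[O:2].[IrH+:3]1<-2<-3<-4<-5(<-[c]6([c]2(C)[c-]3([c]4([c]56C)C)C)C)<-[NH:5](CC[O:4]1)C`

On both sides of this step the chlorophenyl sulfoxide stays on its chain, C6 keeps its phenyl ring, and Ir3 keeps its ring of five methylated carbons and its five-membered chelate ring through N5 and O4. Here is the step, with a keto sulfoxide and an iridium hydride on the left: `C[C@H]([S@@+]([O-])c1ccc(Cl)cc1)[C:6](c1ccccc1)=[O:2].[IrH+:3]1<-2<-3<-4<-5(<-[c]6([c]2(C)[c-]3([c]4([c]56C)C)C)C)<-[NH:5](CC[O:4]1)C>>C[C@H]([S@@+]([O-])c1ccc(Cl)cc1)[C@H:6](c1ccccc1)[OH:2].[Ir+:3]<-1<-2<-3<-45([N:5](CC[O:4]5)C)<-[c]5([c]1(C)[c-]2([c]4(C)[c]35C)C)C`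

The drawing shows a transfer of two hydrogens, one from iridium and one from nitrogen, to a carbonyl group. An arrow in the drawing marks a ligand atom that lends electrons to the metal, and arrows from neighbouring carbons stand together for one side-on hold. The neural network potential OrbMol v2 provided the energies and geometries. At the start Ir3 carries pentamethylcyclopentadienyl and an amino alkoxide. The charges drawn on the metal and on its ring cancel, and the complex is neutral. The two molecules lie together as one complex at the start and at the end.

On the substrate side, C6 carries the phenyl ring and O2, and its neighbouring carbon carries a methyl group and the sulfur, which holds an oxygen and the chlorophenyl ring. That neighbouring carbon and the sulfur are both stereocentres, and both keep their drawn configuration. On the ligand side, N5 carries a methyl group, and an ethylene bridge joins it to O4. By the drawing, C6-H3 and O2-H5 form while Ir3-H3 and N5-H5 break. The end of the drawing holds a secondary alcohol at C6, now a third stereocentre, with an iridium amido complex.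

The drawing leaves several things open. Does the hydride go first, or do the hydrogens travel in step? How far does the carbonyl stretch on the way? Does the chelate ring hold the metal tightly through the move? How straight are the paths of the hydrogens? And what does the step cost?

Take the hydride first. Before the step Ir3-H3 is 1.60 Å, at the saddle point 1.93 Å. C6-H3 is 1.20 Å in the transition structure and 1.10 Å after the step. Then comes the proton. N5-H5 moves from 1.02 Å before the step to 1.15 Å at the transition state. After the step O2-H5 comes to 0.98 Å. The hydride still bridges metal and carbon at the saddle point, nearer to carbon, while the proton is on the move. No length is given for O2-H5 in the transition structure, where the method is less certain.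

Now the carbonyl. O2-C6 reads 1.33 Å at the saddle point, against 1.22 Å before the step and 1.41 Å after the step. On the metal side, the chelate ring reads as follows. Ir3-N5 reads 2.10 Å at the saddle, against 2.16 Å before the step and 1.97 Å after the step. Before the step Ir3-O4 is 2.07 Å, at the saddle point 2.02 Å, after the step 1.98 Å. The paths of the hydrogens complete the shape. The angle Ir3-H3-C6 is 154° at the transition state. The angle N5-H5-O2 measures 171° at the transition state.

That leaves the energies. OrbMol v2 was fitted to ωB97M-V/def2-TZVPD; a small network trained at that level on like steps corrected its electronic energies. The electronic energies contain no zero-point energy, and a hydrogen moves in this step. Barriers count from the first minimum, in gas-phase electronic energy. The forward step carries a barrier of 15.9 kcal/mol. Only one starting arrangement and conformer of the partners was followed. Counted from the start, the final form is 4.1 kcal/mol higher. The product complex carries a return barrier of 11.8 kcal/mol.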